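In `CC(=O)[CH:3]=[N+:2]=[N-:8]` the carbon C3 bears a hydrogen and an acetyl group and is joined to N2, which carries the formal positive charge; the terminal N8 carries the formal negative charge. In `C/[CH:1]=[CH:6]/C` each of the alkene carbons C1 and C6 bears one hydrogen and one methyl group, and the two methyl groups stand trans across the double bond. The product `CC(=O)[C@H:3]1[N:2]=[N:8][C@H:6](C)[C@H:1]1C` is a ring of five atoms. To reach it, C3-C1 forms and N8-C6 forms, while C1-C6 drops to a single bond and C3-N2 drops to a single bond. At the saddle point the reacting atoms form a ring of five atoms, and the acetyl carbonyl group lies s-trans to the C3-N2 bond.

How high is this saddle point, and from where is the height counted? A convention comes before any value: unless something else is named, an energy here is an electronic energy at ωB97M-V/def2-TZVP on geometries from B3LYP-D3(BJ)/def2-SVP in the gas phase, and a barrier is counted from the separated molecules. For the approach of the two free partners the calculation finds a barrier in electronic energy above the separated molecules at ωB97M-V/def2-TZVP//B3LYP-D3(BJ)/def2-SVP in the gas phase that comes to 21.1 kcal/mol.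

What does the same saddle point give when the count starts at the complex that the two partners form? That starting point leads to a barrier in electronic energy above the complex of the two partners at ωB97M-V/def2-TZVP//B3LYP-D3(BJ)/def2-SVP in the gas phase that comes to 25.8 kcal/mol. How far apart do the two zeros lie at the level of the geometry itself? There, counted from the complex of the two partners the barrier in electronic energy at B3LYP-D3(BJ)/def2-SVP in the gas phase is 6.4 kcal/mol higher than counted from the separated molecules. The depth of the complex is no sharp number here: in a double-zeta basis close partners borrow each other's basis functions, and that lowers both the complex and the transition state by a few kcal/mol against the separated molecules.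

What do other levels give on unchanged geometries? Side by side, with the saddle point and the minima on both sides kept as optimised at B3LYP-D3(BJ)/def2-SVP, the barrier in electronic energy above the separated molecules in the gas phase comes to 16.9 kcal/mol at B3LYP-D3(BJ)/def2-SVP, 20.0 kcal/mol at B3LYP-D3(BJ)/def2-TZVP, 18.6 kcal/mol at M06-2X/6-31G(d), 16.4 kcal/mol at PBE0-D3(BJ)/def2-SVP and 21.1 kcal/mol at ωB97M-V/def2-TZVP. Each single-point level can then be held against the level that supplied the geometry. For the triple-zeta basis with the same functional, set against B3LYP-D3(BJ)/def2-SVP, B3LYP-D3(BJ)/def2-TZVP//B3LYP-D3(BJ)/def2-SVP raises the barrier, counted from the separated molecules, by 3.1 kcal/mol, both in electronic energy in the gas phase. For the second functional, set against B3LYP-D3(BJ)/def2-SVP, M06-2X/6-31G(d)//B3LYP-D3(BJ)/def2-SVP raises the barrier, counted from the separated molecules, by 1.7 kcal/mol, both in electronic energy in the gas phase. For the third, set against B3LYP-D3(BJ)/def2-SVP, PBE0-D3(BJ)/def2-SVP//B3LYP-D3(BJ)/def2-SVP moves the barrier, counted from the separated molecules, by 0.5 kcal/mol, which counts as about the same, both in electronic energy in the gas phase.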